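`CC(=O)N(C)[C@H]1C[C@H:6]2[N:8]=[N:2][C@@H:9]1[CH:5]=[N:7]2`

As drawn, the reactant is a bicycle with C6 and C9 as its two bridgeheads. C9 carries N2 and C5 and is joined to the ring carbon that bears the acetamide group, whose nitrogen also holds a methyl group. C6 carries N8 and N7 and is joined to a methylene carbon. An azo unit links N2 to N8, and an imine unit links C5 to N7, so the imine nitrogen sits directly on C6 and the imine carbon directly on C9.

The reaction reads `CC(=O)N(C)[C@H]1C[C@H:6]2[N:8]=[N:2][C@@H:9]1[CH:5]=[N:7]2>>CC(=O)N(C)[C@H]1C[CH:6]=[N:7][CH:5]=[CH:9]1.[N:2]#[N:8]`. The step drawn here, read from left to right, is a retro-Diels-Alder loss of dinitrogen from the bridged adduct of an azine and an alkene or allene. Two bonds break, C9-N2 and N8-C6, and the atoms N2 and N8 leave as dinitrogen. In the remaining ring, C9-C5 and C6-N7 each rise to a double bond, and N7-C5 drops to a single bond, while in the leaving dinitrogen N2-N8 rises to a triple bond.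

From these structures one would expect six electrons to move through a pericyclic transition state. The forecaster reasoned that the path should therefore run in one stage, with no intermediate. Dinitrogen was thought to be an exceptionally good leaving fragment. The forecaster reasoned that the remaining ring would gain conjugation, and it expected a strongly downhill step. The forecaster argued that the imine nitrogen in the bridge would lower the barrier further. The forecaster judged that so downhill a step would have a central transition state. The two breaking bonds were not expected to be equivalent. The forecaster reasoned that the lone pair of N7 and the forming C6-N7 double bond would support early loosening of N8-C6. It expected N8-C6 to change before C9-N2.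

Now to the calculation, where here the level is B3LYP-D3(BJ)/def2-SVP in the gas phase, energies are told in electronic energy and a barrier is measured from the minimum at the reactant end of the path, save where something else is named. By bond order is meant the Wiberg bond order in the IAO basis.

The bonds to watch on the climb are C9-N2 and N8-C6: the point at 25% of the stretch of the path in which the bonds change has an electronic energy at B3LYP-D3(BJ)/def2-SVP in the gas phase of 9.0 kcal/mol above the minimum at the reactant end of the path, with 1.82 Å for C9-N2 (bond order 0.61), 1.78 Å for N8-C6 (0.62).

Where on the path does the transition state lie? The transition state comes at 29% of the stretch of the path in which the bonds change.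

The saddle stands at a 12.9 kcal/mol barrier in electronic energy above the minimum at the reactant end of the path at ωB97M-V/def2-TZVP//B3LYP-D3(BJ)/def2-SVP in the gas phase. On the path itself the calculation finds a 9.3 kcal/mol barrier in electronic energy above the minimum at the reactant end of the path at B3LYP-D3(BJ)/def2-SVP in the gas phase. The blind forecast of 17.0 kcal/mol for the barrier in electronic energy above the minimum at the reactant end of the path at B3LYP-D3(BJ)/def2-SVP in the gas phase came out 7.7 kcal/mol too high.

As for the position of the saddle, the blind forecast that the transition state would be central holds: at the transition state the two breaking bonds stand, on average, at 41% of their change in bond order; under 40% counts as early and over 60% as late, so it is central; the per cent of the stretch measures something else, the place on the way.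

Do C9-N2 and N8-C6 change one after the other? The blind forecast that N8-C6 would change before C9-N2 along the path does not hold: along the path C9-N2 and N8-C6 change together. C9-N2 has made half of its change by 34% of the stretch of the path in which the bonds change, and N8-C6 has made half of its change by 36% of that stretch.

For the profile as a whole, the blind forecast that the path would run in one stage holds: the path runs in one stage.

Returning to C9-N2 and N8-C6, the point at 95% of the stretch of the path in which the bonds change has an electronic energy at B3LYP-D3(BJ)/def2-SVP in the gas phase of 16.9 kcal/mol below the minimum at the reactant end of the path, with 2.51 Å for C9-N2 (bond order 0.06), 2.47 Å for N8-C6 (0.06).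

At 95% of that stretch the path is not yet at its end: the energy there lies 15.8 kcal/mol above the minimum at the product end of the path.

The calculation gives a reaction energy that comes to -32.7 kcal/mol in electronic energy between the minima at the two ends of the path at B3LYP-D3(BJ)/def2-SVP in the gas phase.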